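`C[CH2:8][OH:7].CC(C)(c1ccco1)[CH:5]=[O:1]`

Start with the drawing. The left partner is ethanol: C8 carries a methyl group, the oxygen O7 and the hydrogen H8, and O7 carries the hydrogen H7. The right partner has a carbonyl group, C5 double-bonded to O1. C5 also keeps one hydrogen of its own, which stays out of the change. Next to C5 stands a carbon with no hydrogen on it, bearing two methyl groups and a furan ring. Both partners are neutral, and no third molecule appears in the drawing.

The step as drawn: `C[CH2:8][OH:7].CC(C)(c1ccco1)[CH:5]=[O:1]>>C[CH:8]=[O:7].CC(C)(c1ccco1)[CH2:5][OH:1]`

The step drawn here, read from left to right, is an uncatalysed transfer of two hydrogens from an alcohol to a carbonyl group.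

Now compare the two sides atom by atom. H8 moves from C8 to C5, and H7 moves from O7 to O1. Two bonds form, H8-C5 and H7-O1, and two break, H8-C8 and O7-H7. On the right of the arrow, C8-O7 rises to a double bond and C5-O1 drops to a single bond. C8 ends as a carbonyl carbon with O7 as its oxygen, and C5 ends as a carbon bearing a hydroxyl group on O1. The alcohol thus becomes a carbonyl compound, and the carbonyl compound becomes an alcohol.

Conventions for these notes: the level is B3LYP-D3(BJ)/def2-SVP in the gas phase, the energies are given in electronic energy and a barrier is counted from the complex of the two partners, unless something else is named. Also, the charges are IAO charges and the bond orders are of Wiberg's kind, in the IAO basis.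

Now along the path. The atoms to watch are H8, passing from C8 to C5, and H7, passing from O7 to O1. At 26% of the stretch of the path in which the bonds change, the electronic energy at B3LYP-D3(BJ)/def2-SVP in the gas phase is 17.1 kcal/mol above the complex of the two partners, with H8-C5 at 1.66 Å (bond order 0.13), H7-O1 at 1.51 Å (0.15), H8-C8 at 1.12 Å (0.80), O7-H7 at 0.99 Å (0.72).

Where does the transition state lie? 51% of the stretch of the path in which the bonds change lies before the transition state.

How high does it stand? The calculation gives a 28.3 kcal/mol barrier above the complex of the two partners, in electronic energy at B3LYP-D3(BJ)/def2-SVP in the gas phase. Right beside it stands a 32.3 kcal/mol barrier above the complex of the two partners, in electronic energy at ωB97M-V/def2-TZVP//B3LYP-D3(BJ)/def2-SVP in the gas phase.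

How far have the bond changes come at the transition state? Judged by how far the bond changes have come at the transition state, 49% on average (under 40% early, over 60% late), the transition state is central; the per cent of the stretch says where it lies on the way, which is another measure.

H8 is the atom going from carbon to carbon, H7 the atom going from oxygen to oxygen. For H8, at the transition state, H8-C8 and H8-C5 are about equally far along. For H7, at the transition state, H7-O1 and O7-H7 are about equally far along. The path has a single stage.

Back to H8-C5 and H7-O1, the two bonds that form. At 74% of the stretch of the path in which the bonds change, the electronic energy at B3LYP-D3(BJ)/def2-SVP in the gas phase is 16.1 kcal/mol above the complex of the two partners, with H8-C5 at 1.12 Å (bond order 0.82), H7-O1 at 0.99 Å (0.71), H8-C8 at 1.66 Å (0.12), O7-H7 at 1.48 Å (0.16). From the point at 74% of that stretch the energy has 17.3 kcal/mol yet to fall to the minimum at the product end of the path. The whole step comes out with a reaction energy of -1.2 kcal/mol between the minima at the two ends of the path, in electronic energy at B3LYP-D3(BJ)/def2-SVP in the gas phase.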